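`O=c1o[c:7](C(F)(F)F)[cH:5][cH:4][cH:6]1.OC[C:1]#[CH:8]>>O=C1O[C@@:7]2(C(F)(F)F)[CH:5]=[CH:4][C@@H:6]1[CH:8]=[C:1]2CO`

`O=c1o[c:7](-c2ccccc2)[cH:5][cH:4][cH:6]1.OC[C:1]#[CH:8]>>O=C1O[C@:7]2(c3ccccc3)[CH:5]=[CH:4][C@H:6]1[CH:8]=[C:1]2CO`

Taken from left to right as drawn, each of the two reactions is a Diels-Alder reaction of a 2-pyrone with an alkyne.

Both reactions share the alkyne: a three-carbon alcohol whose end carbon C8 carries a hydrogen and whose inner carbon C1 carries the hydroxymethyl group. Both also share the pyrone ring: six atoms, with a ring oxygen and a carbonyl carbon side by side, and the ring carbons C7, C5, C4 and C6 running from that oxygen round to the carbonyl carbon. On the left-hand side of the trifluoromethyl member and of the phenyl member stand two separate molecules, the pyrone and the alkyne. On the right-hand side of each stands one bridged molecule. Its bridgeheads are C7 and C6, joined by three bridges of two atoms each: ring oxygen and carbonyl carbon, C5 and C4, C8 and C1.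

The right-hand side has two bonds that the left-hand side lacks: C6-C8 and C7-C1. No pair of atoms loses its bond outright. The triple bond C8-C1 is a double bond on the right-hand side. Within the pyrone ring, C5-C7 drops to a single bond, C6-C4 drops to a single bond, and C4-C5 rises to a double bond.

The one group changed is the substituent on C7: trifluoromethyl in the trifluoromethyl member, phenyl in the phenyl member. On both sides it sits directly on C7, an atom of the new bond C7-C1, and on the right-hand side C7 is a bridgehead. C6, an atom of the other new bond, stands across the ring from C7 and carries a hydrogen.

The four numbers rest on the structures optimised at B3LYP-D3(BJ)/def2-SVP; only the level changes; the reaction energies stay electronic and in the gas phase; both reaction energies are defined alike: the difference between the separate, relaxed molecules of the two sides, with the left-hand side subtracted; reaction energies are ranked with their signs, the more negative being the lower, and not ranked at 1.0 kcal/mol or less apart.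

The trifluoromethyl member's reaction energy at B3LYP-D3(BJ)/def2-SVP amounts to -40.7 kcal/mol, the phenyl member's to -33.9 kcal/mol: a difference of 6.8 kcal/mol, and the trifluoromethyl member lies lower.

At B3LYP-D3(BJ)/def2-TZVP the trifluoromethyl member shows a reaction energy of -31.9 kcal/mol, the phenyl member one of -26.6 kcal/mol: a difference of 5.3 kcal/mol, and the trifluoromethyl member lies lower.

The difference, the phenyl member's reaction energy less the trifluoromethyl member's, is what a formal exchange would cost or give: the phenyl member's reaction forwards together with the trifluoromethyl member's backwards.

Putting B3LYP-D3(BJ)/def2-TZVP in place of B3LYP-D3(BJ)/def2-SVP shifts the trifluoromethyl member's reaction energy by +8.8 kcal/mol and the phenyl member's by +7.3 kcal/mol; with its sign, the difference is +6.8 kcal/mol before and +5.3 kcal/mol after the change, 1.5 kcal/mol apart.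

For 550 counted pairs from 320 reactions of the class, 0.6 kcal/mol is the median size of a difference's change, 7.0 kcal/mol that of a reaction energy's shift; in eight pairs out of ten the change is 1.0 kcal/mol or less; 430 pairs can be ranked at B3LYP-D3(BJ)/def2-SVP, and at B3LYP-D3(BJ)/def2-TZVP the ranking is unchanged in 391, reversed in none and lost, as too close, in 39; the pairs counted for the class include this pair.

On a further pair from this class, the difference at B3LYP-D3(BJ)/def2-SVP is kept as the estimate at B3LYP-D3(BJ)/def2-TZVP, with 1.0 kcal/mol either way covering eight cases out of ten; the ranking is kept in 391 of 430 ranked pairs; one reaction energy alone shifts by 7.0 kcal/mol in the median, at least double the 0.6 kcal/mol of a difference; the accuracy of either level is not what these counts test.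

The rule, applied to this pair, misses by 1.5 kcal/mol, outside the 1.0 kcal/mol allowed; the ranking is the same both times: the trifluoromethyl member lies lower at B3LYP-D3(BJ)/def2-SVP and at B3LYP-D3(BJ)/def2-TZVP.

How often such an estimate holds was counted on some computed cases of the class; for further cases it may hold less often.

With the geometries unchanged, a better level, ωB97M-V/def2-TZVP, gives reaction energies of -42.2 kcal/mol for the trifluoromethyl member and -37.6 kcal/mol for the phenyl member.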